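Start with the groups on the reacting atoms in `COc1ccc([C@:2]2(C)[CH:6]=[CH:1][O:5]2)cc1>>COc1ccc(/[C:2](C)=[CH:6]/[CH:1]=[O:5])cc1`. You see that C2 carries a methyl group and a phenyl ring with a methoxy group at its far end, and it has no hydrogen. C6 and C1 carry one hydrogen each, and O5 bridges C1 and C2. The ring of the reactant has four members. In the product both groups still sit on C2, and C1 has become the carbon of an aldehyde group.

The step drawn here, read from left to right, is a four-electron ring opening of a 2H-oxete.

What has to change? O5-C2 breaks. O5-C1 rises to a double bond. C6-C2 rises to a double bond as well, and C1-C6 drops to a single bond. So one bond is lost and the remaining three swap their order around the ring. Now put some questions to the saddle point. How long is the breaking bond there? How far has each of the four bonds come? Does charge gather on the oxygen as the ring opens?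

Take the length. The optimised structures give O5-C2 at 1.49 Å at the reactant end of the path and O5-C2 at 2.07 Å at the transition state. For the next numbers, by bond order is meant the Wiberg bond order in the IAO basis, by charge the IAO charge, at B3LYP-D3(BJ)/def2-SVP. At the saddle point the calculation has O5-C2 with a bond order of 0.41 at the transition state, and beside it the ring bond that ends as a single bond, C1-C6 with a bond order of 1.56. The two bonds that end as double bonds appear as O5-C1 with a bond order of 1.35 and C6-C2 with a bond order of 1.12. O5-C2 has made 59% of its change in bond order.

And the charge? The oxygen carries a charge of -0.39 e on O5 at the reactant end of the path and a charge of -0.48 e on O5 at the transition state. Its departing neighbour carries a charge of 0.25 e on C2 at the reactant end of the path and a charge of 0.23 e on C2 at the transition state.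

Where on the path are we, then? The saddle point is central, and along the path the bonds change in one stage.

Now you are ready for the energies, and for those, what follows is free energy (harmonic, 1 atm) at ωB97M-V/def2-TZVP on geometries from B3LYP-D3(BJ)/def2-SVP in the gas phase wherever nothing else is named, with each barrier counted from the minimum at the reactant end of the path. How high is the climb? The calculation finds a barrier in free energy (harmonic, 1 atm) above the minimum at the reactant end of the path at ωB97M-V/def2-TZVP//B3LYP-D3(BJ)/def2-SVP in the gas phase that comes to 20.5 kcal/mol. And where does the step end? The open chain stands at a -24.7 kcal/mol reaction energy in free energy (harmonic, 1 atm) between the minima at the two ends of the path at ωB97M-V/def2-TZVP//B3LYP-D3(BJ)/def2-SVP in the gas phase.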